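Groups on the reacting atoms, from the reaction as drawn, `CC[C@@:6]1(c2ccncc2)[CH2:4][C:1](=O)[O:2]1>>CC[C:6](c1ccncc1)=[CH2:4].O=[C:1]=[O:2]`: C6 carries an ethyl group and a pyridine ring, joined through the ring carbon opposite the nitrogen, and C4 next to it is a methylene. As drawn, from left to right, this step is a loss of carbon dioxide from a beta-lactone ([2+2] cycloreversion to an alkene).

On the left stands one molecule, the beta-lactone `CC[C@@:6]1(c2ccncc2)[CH2:4][C:1](=O)[O:2]1`. Its lactone ring has four atoms. C1 is the carbonyl carbon, and O2 is the ring oxygen, the link between C1 and C6. C6 has no hydrogen on it and is a stereocentre as drawn. On the right stand two molecules. One is the alkene `[CH2:4]=[C:6](CC)c1ccncc1`, with C4 as its methylene end and C6 as its other end. The other is carbon dioxide, `O=[C:1]=[O:2]`, made up of C1, O2 and the carbonyl oxygen of the lactone.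

Two bonds break: C4-C1 and C6-O2. New on the product side is the double bond of the alkene: C4-C6 rises to a double bond. Carbon dioxide has two carbon-oxygen double bonds: one is the old carbonyl, and in the other, O2-C1 rises to a double bond. In the alkene, C6 is a doubly bonded carbon and carries no stereo mark.

In this class one molecule becomes two; geometries, harmonic frequencies and energies are all computed at B3LYP-D3(BJ)/def2-SVP in the gas phase; each reaction energy is the difference between the separate, relaxed molecules of the two sides: what the product side has, less what the reactant side has. This step's reaction energy is -7.8 kcal/mol in electronic energy and -10.2 kcal/mol with zero-point energy: a correction of -2.4 kcal/mol. Zero-point energy is what vibrations hold even at absolute zero; one molecule ends as two, so some vibrations have turned into free motion, and the product side holds less zero-point energy. For the 8,144 computed steps of whatever class in which one molecule becomes two, the largest with 24 non-hydrogen atoms, the median correction is -3.8 kcal/mol, four in five from -5.0 kcal/mol to -2.4 kcal/mol; without a class to go by, the estimate is the electronic reaction energy less 3.8 kcal/mol, give or take 1.4 kcal/mol. Counting this class alone, 172 steps give a median correction of -2.6 kcal/mol, four in five between -3.2 kcal/mol and -2.3 kcal/mol; this step's own correction lies inside that range. To estimate the reaction energy with zero-point energy of a further step of this class, take 2.6 kcal/mol off its electronic reaction energy and allow 0.6 kcal/mol, that range's farthest reach from its median; the two margins come from how far the corrections scatter; the error of the level itself is in neither. On this step the coarser rule gives -11.6 kcal/mol against -10.2 kcal/mol computed: 1.4 kcal/mol apart, inside the coarser rule's margin of 1.4 kcal/mol. With the class known, -7.8 kcal/mol less 2.6 kcal/mol comes to -10.4 kcal/mol, which leaves 0.2 kcal/mol to the computed -10.2 kcal/mol, inside the class's margin of 0.6 kcal/mol; here the class's rule comes nearer.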